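What happens in this step, and what barrier does it have in two kinds of calculation?

Let us read the groups on and next to the reacting atoms straight from the reaction as drawn: `[H]/N=[C:9](\C)[NH:7][CH:3]=O>>[H]/N=[CH:9]\C.O=[C:3]=[NH:7]`. Its class: steps of two public data sets, computed anew, in which bonds between the same elements form, break and change their order in the same pattern.

Take the reactant, `[H]/N=[C:9](\C)[NH:7][CH:3]=O`, atom by atom. It is an open chain with no ring. C9 bears three groups: a methyl group, an imine nitrogen joined to it by a double bond and carrying one hydrogen, and N7, joined to it by a single bond. N7 stands between C9 and C3 and carries a hydrogen of its own. C3 is a formyl carbon: it has a double bond to oxygen, a single bond to N7, and one hydrogen, H3. C9 holds no hydrogen as drawn. The hydrogens of its methyl group sit on the neighbouring carbon, and they stay there, as does the hydrogen on the imine nitrogen.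

Now to the bonds that change, all in the same step. H3 passes from C3 to C9: the C3-H3 bond breaks and the C9-H3 bond forms. The C9-N7 bond breaks, and the one molecule becomes two. N7-C3 rises to a double bond. At the saddle point, H3, C9, N7 and C3 form a ring of four atoms.

The two new molecules are the imine `[H]/N=[CH:9]\C`, with the former H3 on C9 where N7 stood, and isocyanic acid `[NH:7]=[C:3]=O`, in which C3 has double bonds to N7 and to oxygen.

Both barriers are electronic energies in the gas phase, counted from the minimum at the reactant end of the path, on geometries from B3LYP-D3(BJ)/def2-SVP. The barrier of this step: 90.7 kcal/mol at M06-2X/def2-TZVP; 89.1 kcal/mol at ωB97M-V/def2-TZVP; the move, -1.6 kcal/mol. Eight of ten of the 86 steps of its class computed alike show a move between -2.0 kcal/mol and -0.3 kcal/mol, with a median of -1.1 kcal/mol: this step lies inside that span. For a next step of this class computed alike: add the class's median to the barrier at M06-2X/def2-TZVP and allow for 0.9 kcal/mol: in eight of ten or more of these steps the sum lay that near the barrier at ωB97M-V/def2-TZVP. This step's own sum, 89.6 kcal/mol, misses its barrier at ωB97M-V/def2-TZVP by 0.5 kcal/mol: within the allowance; taken as it is, the barrier at M06-2X/def2-TZVP misses that at ωB97M-V/def2-TZVP by 1.6 kcal/mol; this step is itself among the 86 steps counted.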